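One bond has to be made and none has to be broken in `CS(=O)(=O)[C-:9]([N+:4](C)=[CH2:1])[C:2](C1CCC1)=[O:7]>>CS(=O)(=O)[C:9]1=[C:2](C2CCC2)[O:7][CH2:1][N:4]1C`: C1-O7 forms, between the methylene end on N4 and the carbonyl oxygen. The step drawn here, read from left to right, is a ring closure of an acyl azomethine ylide to a 4-oxazoline.

What else changes in the drawing? On the left N4 carries a formal positive charge and C9 a formal negative charge; on the right both are neutral. N4-C1 drops to a single bond. C2-O7 drops to a single bond. C9-C2 rises to a double bond. The methylsulfonyl group stays on C9, the cyclobutyl group stays on C2, and the methyl group stays on N4.

Which ring results? Going round the product, C9 is joined to C2, C2 to O7, O7 to C1, C1 to N4 and N4 back to C9, so a five-membered ring closes.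

What can a calculation add to this? The saddle point and the minima on both sides were optimised at B3LYP-D3(BJ)/def2-SVP, and every other level here is a single point on those structures. Two questions are open: how high is the barrier to this closure, and what number does each level give for it?

Unless something else is named, an energy here is an electronic energy at B3LYP-D3(BJ)/def2-SVP in the gas phase and a barrier is counted from the reactant at its lowest located minimum. What stands at the level of the geometry itself? The calculation gives the closure a barrier of 2.7 kcal/mol at B3LYP-D3(BJ)/def2-SVP in the gas phase, in electronic energy, above the reactant at its lowest located minimum. The step as a whole carries a -11.4 kcal/mol reaction energy at B3LYP-D3(BJ)/def2-SVP in the gas phase, in electronic energy, between the reactant and the product, each at its lowest located minimum.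

Now one basis set after another: what does a single point at B3LYP-D3(BJ)/def2-TZVP give on the same structures? The computed closure has a barrier of 2.3 kcal/mol at B3LYP-D3(BJ)/def2-TZVP//B3LYP-D3(BJ)/def2-SVP in the gas phase, in electronic energy, above the reactant at its lowest located minimum. The whole step comes out with a -11.3 kcal/mol reaction energy at B3LYP-D3(BJ)/def2-TZVP//B3LYP-D3(BJ)/def2-SVP in the gas phase, in electronic energy, between the reactant and the product, each at its lowest located minimum. Set against B3LYP-D3(BJ)/def2-SVP, B3LYP-D3(BJ)/def2-TZVP//B3LYP-D3(BJ)/def2-SVP moves the barrier, counted from the reactant at its lowest located minimum, by 0.4 kcal/mol: the two values count as about the same; both barriers are in electronic energy in the gas phase.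

Then another functional, with another basis set: what does a single point at M06-2X/6-31G(d) give on those structures? In the calculation the closure has a barrier of 2.8 kcal/mol at M06-2X/6-31G(d)//B3LYP-D3(BJ)/def2-SVP in the gas phase, in electronic energy, above the reactant at its lowest located minimum. For the whole step there stands a -18.5 kcal/mol reaction energy at M06-2X/6-31G(d)//B3LYP-D3(BJ)/def2-SVP in the gas phase, in electronic energy, between the reactant and the product, each at its lowest located minimum. Set against B3LYP-D3(BJ)/def2-SVP, M06-2X/6-31G(d)//B3LYP-D3(BJ)/def2-SVP moves the barrier, counted from the reactant at its lowest located minimum, by 0.1 kcal/mol: the two values count as about the same; both barriers are in electronic energy in the gas phase.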